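Start with the groups on the reacting atoms, and keep the drawing in front of you: `FC(F)(F)[C:7]([CH:2]=[CH2:9])=[CH2:5].O=[N+]([O-])[C:1]1=[CH:8]CCC1>>O=[N+]([O-])[C@@:1]12CCC[C@@H:8]1[CH2:5][C:7](C(F)(F)F)=[CH:2][CH2:9]2`. Partner A is `[CH2:9]=[CH:2][C:7](=[CH2:5])C(F)(F)F`, which bears C2, C5, C7 and C9, and partner B is `O=[N+]([O-])[C:1]1=[CH:8]CCC1`, which bears C1 and C8. What stands where? In partner A, C5 and C9 are methylene ends carrying only hydrogens, and the trifluoromethyl group stands on C7, right next to C5. In partner B, the nitro group stands directly on C1, while C8 carries one hydrogen and a ring methylene. That molecule is a five-membered ring. The step drawn here, read from left to right, is a Diels-Alder reaction. The ring that holds the reacting double bond sits under the diene's two inner atoms, and the group on that ring's reacting carbon points away from them.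

So what has to change? You can read it off the product. Two bonds form, C9-C1 and C5-C8. C1-C8 drops to a single bond, as do C7-C5 and C9-C2, and C2-C7 rises to a double bond. That leaves you with open questions: does the path stop anywhere on the way, how far have the new bonds come at the saddle point, which partner gives electrons, and what does all this cost?

Take the path. The path runs in one stage, and its saddle point has a single imaginary frequency of 448i cm-1. How long are the forming bonds there? The optimised structure has lengths of 2.42 Å for C9-C1 and 2.13 Å for C5-C8 at the transition state. By bond order is meant the Wiberg bond order in the IAO basis, by charge the IAO charge. How far have they come, then? The bond order of C5-C8 at the transition state, 0.40, is larger than that of C9-C1, 0.25. Taking the pair, the two forming bonds have made 33% of their change in bond order on average at the transition state. Where does that place the saddle point? This is an early transition state. And the old double bonds in that structure? You find a bond order of 1.41 for C1-C8 at the transition state and a bond order of 1.46 for C7-C5. Next to them stands a bond order of 1.31 for C2-C7.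

Which partner gives electrons? Partner A has given up 0.07 e of charge at the transition state, and partner B has taken up 0.07 e of charge at the transition state. The orbitals speak to the same question: the gap from the HOMO of partner B to the LUMO of partner A at B3LYP-D3(BJ)/def2-SVP, 6.1 eV, is larger than the gap from the HOMO of partner A to the LUMO of partner B at B3LYP-D3(BJ)/def2-SVP, 4.8 eV.

Now to energy: what follows is electronic energy at B3LYP-D3(BJ)/def2-SVP in the gas phase, with each barrier counted from the separated molecules, wherever nothing else is named. What does it cost to bend each partner into shape? The electronic distortion energy of partner B at B3LYP-D3(BJ)/def2-SVP in the gas phase, 11.5 kcal/mol, is smaller than that of partner A, 16.9 kcal/mol. And what comes back from their contact? Against the cost stands an electronic interaction energy of -21.6 kcal/mol between the two distorted partners at the transition state at B3LYP-D3(BJ)/def2-SVP in the gas phase. How high, then, is the barrier? The climb comes out as a 6.7 kcal/mol barrier at B3LYP-D3(BJ)/def2-SVP in the gas phase, in electronic energy, above the separated molecules. Where does the step end? It ends with a reaction energy of -50.5 kcal/mol at B3LYP-D3(BJ)/def2-SVP in the gas phase, in electronic energy, between the separate, relaxed molecules of the two sides. On the same geometries the more reliable ωB97M-V/def2-TZVP gives this step a barrier of 15.0 kcal/mol.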